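What sits on the reacting atoms? I read it off the drawing: `CCC(=O)[C:7]1=[C:4](C)[CH2:1][C:3](=[O:5])[CH2:6]1>>CCC(=O)[C:7]([C:4](C)=[CH2:1])=[CH2:6].[C-:3]#[O+:5]`. The left side is a five-membered ring with a ketone in it. Going round the ring I meet C3, C6, C7, C4, C1 and then C3 again. C3 is the carbonyl carbon, and O5 is its oxygen. C3 has two ring neighbours, C1 and C6. Both are methylene groups, and neither bears a substituent. C1 is bonded to C4, and C4 carries a methyl group. C6 is bonded to C7, and C7 carries a propanoyl group. C4 and C7 are joined by the ring double bond. The ring is unsymmetrical: methyl on one side, propanoyl on the other. The carbonyl of the propanoyl group stands outside the ring, and none of its bonds changes in this step. The right side has an open chain of C1, C4, C7 and C6, with both substituents still in place. Next to it stands carbon monoxide, made of C3 and O5.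

The step drawn here, read from left to right, is a cheletropic loss of carbon monoxide from a cyclic ketone to a diene.

Now the bookkeeping. C1-C3 breaks. C6-C3 breaks. C1-C4 rises to a double bond. C7-C6 rises to a double bond. C4-C7 drops to a single bond. C3-O5 is drawn double on the left and triple on the right. That makes six bonds in play, and C3 sits in three of them.

What would one foresee from these structures alone? The forecaster reasoned that a single saddle would join the reactant to the pair of products, with no intermediate between them. It expected C6-C3 and C1-C3 to break in the same event. The forecaster pictured the electrons of the breaking bonds flowing into the new double bonds. The forecaster argued, mistakenly, that partial cleavage of C6-C3 would put electron density onto C7; C7 is the middle carbon of the resulting allyl unit, and such density would go to its ends, C6 and C4. On that mistaken premise, the forecaster supposed that the acyl carbonyl could accept the density at C7. It expected C6-C3 to lengthen ahead of C1-C3. The forecaster reasoned that the motion would be concerted but asynchronous. The forecaster judged that the reactant carbonyl was stabilised and that the carbon-oxygen triple bond would only partly compensate for the two lost carbon-carbon bonds. It expected a high barrier. The forecaster concluded that the transition state would be late, with both breaking bonds stretched and the diene largely formed.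

I turn to the calculation now and follow the path from the reactant end. Unless something else is named, an energy here is an electronic energy at B3LYP-D3(BJ)/def2-SVP in the gas phase, and a barrier is counted from the minimum at the reactant end of the path. By bond order is meant the Wiberg bond order in the IAO basis.

What do I check at each point? The energy, then both lengths, then both bond orders. The two bonds to C3 are what I watch. I want them where the energy is close to its top. At 51% of the stretch of the path in which the bonds change the electronic energy at B3LYP-D3(BJ)/def2-SVP in the gas phase is 55.5 kcal/mol above the minimum at the reactant end of the path, with C1-C3 at 2.19 Å (bond order 0.38), C6-C3 at 2.01 Å (0.50).

Where exactly is the top? The transition state lies at 54% of the stretch of the path in which the bonds change. On position, the blind forecast that the transition state would be late holds: judged by how far the bond changes have come, the transition state is late.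

How high is it? At the top I find a 55.8 kcal/mol barrier in electronic energy above the minimum at the reactant end of the path at B3LYP-D3(BJ)/def2-SVP in the gas phase. Beside it I set a 57.1 kcal/mol barrier in electronic energy above the minimum at the reactant end of the path at ωB97M-V/def2-TZVP//B3LYP-D3(BJ)/def2-SVP in the gas phase. For the height, the blind forecast of 48.0 kcal/mol for the barrier in electronic energy above the minimum at the reactant end of the path at B3LYP-D3(BJ)/def2-SVP in the gas phase was 7.8 kcal/mol too low.

How many stages has the path? The blind forecast that the path would run in one stage holds: the path has a single stage.

Do the two breaking bonds change together or one after the other? I look at the midpoint of each. C1-C3 is half changed at 44% of the stretch of the path in which the bonds change. C6-C3 is half changed at 52% of that stretch. The blind forecast that C6-C3 would change before C1-C3 along the path has the numbers leaning against it: they put C1-C3 ahead, though not by enough on every measure for a firm call.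

Now I go past the top and look at the two bonds to C3 once more. At 73% of the stretch of the path in which the bonds change the electronic energy at B3LYP-D3(BJ)/def2-SVP in the gas phase is 51.1 kcal/mol above the minimum at the reactant end of the path, with C1-C3 at 2.44 Å (bond order 0.15), C6-C3 at 2.29 Å (0.20). The point at 73% of that stretch is not the path's end: its energy stands 18.5 kcal/mol above the minimum at the product end of the path. The calculation gives a reaction energy in electronic energy between the minima at the two ends of the path at B3LYP-D3(BJ)/def2-SVP in the gas phase that comes to 32.6 kcal/mol. This step's reaction energy is better taken from ωB97M-V/def2-TZVP, which on the same geometries gives +26.8 kcal/mol.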